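Start at the two ends of the chain in `COC(=O)[C:6](/[CH:7]=[CH:9]/C(=O)N(C)C)=[N+:1]=[N-:3]>>COC(=O)[C:6]1=[CH:7][C@H:9](C(=O)N(C)C)[N:3]=[N:1]1`. C6 carries a methyl ester group and the diazo unit, with N1 bound to C6, a formal positive charge on N1 and a formal negative charge on N3, the outer nitrogen. C6 is also joined to C7, one end of an alkene whose other end, C9, bears one hydrogen and a dimethylamide group. As drawn, from left to right, this step is a 1,5-electrocyclisation of a vinyldiazo compound to a 3H-pyrazole. The bond that must form is C9-N3, between the amide-bearing alkene carbon and the outer diazo nitrogen. C9-C7 and C6-N1 drop to single bonds, and C7-C6 rises to a double bond. That closes `COC(=O)[C:6]1=[CH:7][C@H:9](C(=O)N(C)C)[N:3]=[N:1]1`, a five-membered ring of C6, C7, C9, N3 and N1 with no formal charges left. C9 now bears one hydrogen, the dimethylamide group and N3, and it is drawn as a stereocentre. The geometries come from B3LYP-D3(BJ)/def2-SVP; the barriers, electronic energies in the gas phase, count from the reactant at its lowest located minimum. At B3LYP-D3(BJ)/def2-SVP this step's barrier is 28.1 kcal/mol, at B3LYP-D3(BJ)/def2-TZVP 27.6 kcal/mol: a move by -0.5 kcal/mol. That move has a median of +0.1 kcal/mol in its class (65 steps computed alike) and runs from -0.6 kcal/mol to +0.3 kcal/mol in eight of ten: this step lies inside that span. The class's median move is small, +0.1 kcal/mol, so it is the allowance that counts; for a next step of this class computed alike, add the class's median to its barrier at B3LYP-D3(BJ)/def2-SVP and allow 0.7 kcal/mol either way for the barrier at B3LYP-D3(BJ)/def2-TZVP: it held in eight of ten or more of these steps. This step's own barriers, 28.1 kcal/mol at B3LYP-D3(BJ)/def2-SVP and 27.6 kcal/mol at B3LYP-D3(BJ)/def2-TZVP, differ by 0.5 kcal/mol; the class's median added gives a sum of 28.2 kcal/mol, 0.6 kcal/mol away: within the allowance; here the barrier at B3LYP-D3(BJ)/def2-SVP taken as it is lies nearer than the sum. This step is one of the 65 steps counted.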